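Which bonds have to be made and broken in `C[C:5](=[O:6])[N:8](C)[SiH2:4]C1CC1>>C/[C:5]([O:6][SiH2:4]C1CC1)=[N:8]\C`?

Si4-O6 forms and Si4-N8 breaks. As drawn, from left to right, this step is a 1,3-shift of a silyl group from nitrogen to oxygen. The molecule on the left is an amide: C5 is the carbonyl carbon, double-bonded to O6, single-bonded to N8, and carrying a methyl group. N8 has three partners: C5, a methyl group and Si4. Si4 carries two hydrogens and a cyclopropyl group, whose three-membered ring is attached through one of its carbons. The molecule on the right is an isomer of the amide, a silyl imidate. Here O6 bridges C5 and Si4. C5-O6 drops to a single bond, and N8-C5 rises to a double bond. On N8 two partners remain, C5 and the methyl group.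

Reaction energies are differences between the reactant and the product, each at its lowest located minimum; the two levels differ in how the energy is computed, not in the structures: the geometries are those of B3LYP-D3(BJ)/def2-SVP; the comparison is of electronic energies in the gas phase. At B3LYP-D3(BJ)/def2-SVP this step's reaction energy is 5.7 kcal/mol; at B3LYP-D3(BJ)/def2-TZVP it is 4.3 kcal/mol, a shift of -1.4 kcal/mol. Over 198 counted steps of this class, the median shift is -1.7 kcal/mol, with eight of ten between -2.3 kcal/mol and -1.5 kcal/mol; this step is among those counted and lies over that span. Given a further step of the class, the class's rule gives that step's reaction energy at B3LYP-D3(BJ)/def2-TZVP as the one at B3LYP-D3(BJ)/def2-SVP less 1.7 kcal/mol, give or take 0.6 kcal/mol (how far that span reaches from its median); such a margin covers the move from one level to the other and says nothing of the error left at the second. This step by the rule: 5.7 kcal/mol less 1.7 kcal/mol comes to 4.0 kcal/mol; the calculation at B3LYP-D3(BJ)/def2-TZVP has 4.3 kcal/mol, 0.3 kcal/mol away, inside the margin; since the margin is the span's longer side, a step beyond the end nearer the median can still lie inside it.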